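On seeing `C/[CH:2]=[CH:4]/[C:9](O)(O)[O:6][CH:5](C)O>>C[C:5](O)=[O:6].C[CH:2]1[CH2:4][C:9]1(O)O`, the forecaster thought of a single group transfer. Anyone who makes molecules for a living can read the drawing directly. C2 and C4 are the two alkene carbons, and C2 carries a methyl group. C4 is bonded to C9, which carries two hydroxyl groups and O6. O6 is bonded to C5, which carries a methyl group, a hydroxyl group and H5. On the product side, C5 and O6 sit in acetic acid, while C2, C4 and C9 make a three-membered ring with the former H5 on C4. Two bonds form, C4-H5 and C9-C2, and two break, H5-C5 and C9-O6. C5-O6 rises to a double bond and C2-C4 drops to a single bond.

The forecaster pictured H5 moving from C5 to C4 while C9 swung from O6 onto C2. It reasoned that the hydroxyl group on C5 would make the departing hydrogen hydride-like. It argued that the new carbonyl would be strong. The forecaster judged that the three-membered ring would have to be paid for. It also thought that reorganising four bonds in one move would add to the cost. The barrier should stand above that of a simple hydrogen shift. The forecaster expected H5 roughly midway between C5 and C4, slightly closer to C5. Carbonyl formation should roughly balance the cost of the ring. The forecaster concluded that the transition state should lie near the middle of the path.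

From here on the calculation speaks, and what follows is electronic energy at ωB97M-V/def2-TZVP on geometries from B3LYP-D3(BJ)/def2-SVP in the gas phase wherever nothing else is named, with each barrier counted from the minimum at the reactant end of the path. How high is this step? The climb comes out as a barrier of 79.9 kcal/mol in electronic energy above the minimum at the reactant end of the path at ωB97M-V/def2-TZVP//B3LYP-D3(BJ)/def2-SVP in the gas phase. The blind forecast of 49.0 kcal/mol for the barrier in electronic energy above the minimum at the reactant end of the path at ωB97M-V/def2-TZVP//B3LYP-D3(BJ)/def2-SVP in the gas phase came out 30.9 kcal/mol too low. Taken from one end to the other, the step has a reaction energy of -3.6 kcal/mol in electronic energy between the minima at the two ends of the path at ωB97M-V/def2-TZVP//B3LYP-D3(BJ)/def2-SVP in the gas phase.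

Where does the moving hydrogen sit? It begins on carbon, with H5-C5 measuring 1.11 Å at the reactant end of the path. The saddle point has H5-C5 measuring 1.66 Å at the transition state. The forecast of 1.32 Å for H5-C5 came out 0.34 Å too short. The finished bond on the receiving carbon has C4-H5 measuring 1.09 Å at the product end of the path. The saddle point has C4-H5 measuring 1.23 Å at the transition state. The forecast of 1.38 Å for C4-H5 came out 0.15 Å too long.

The heavy atoms come next. The bond to the departing acid begins with C9-O6 measuring 1.42 Å at the reactant end of the path, and the saddle point has C9-O6 measuring 2.01 Å at the transition state. The ring closure shows C9-C2 measuring 2.37 Å, and the finished ring has C9-C2 measuring 1.50 Å at the product end of the path.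

What moves as the molecule crosses the top? The saddle point has a single imaginary frequency of 612i cm-1. Of the stretching of the four forming and breaking bonds in the imaginary mode, H5-C5 makes up 68%. By contrast, of the stretching of the four forming and breaking bonds in the imaginary mode, C9-C2 makes up 2%.

To see how far each bond has come, note that bond orders are Wiberg bond orders in the IAO basis and charges are IAO charges, at B3LYP-D3(BJ)/def2-SVP. The hydrogen sits between a bond order of 0.65 for C4-H5 at the transition state and a bond order of 0.23 for H5-C5. The heavy-atom bonds show a bond order of 0.29 for C9-O6 and a bond order of 0.21 for C9-C2. The two bonds that change order show a bond order of 1.39 for C5-O6 and a bond order of 1.27 for C2-C4. As for charge, C5 carries 0.28 e on C5 at the reactant end of the path and then 0.41 e on C5 at the transition state. O6 carries -0.44 e on O6 at the reactant end of the path and then -0.53 e on O6 at the transition state.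

Now the position of the saddle point on the path. H5-C5 stands at 75% of its change in bond order. Over at the ring closure, C9-C2 stands at 22% of its change in bond order. Along the path C4-H5 changes before C9-C2, and along the path the bonds change in one stage. On average the four forming and breaking bonds stand at 58% of their change in bond order at the transition state. The blind forecast that the transition state would be central holds: the transition state is central.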